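On seeing `CC(C)/[CH:2]=[S+:8]/[O-:4].C/[CH:9]=[CH:7]\c1ccco1>>CC(C)[C@H:2]1[S:8][O:4][C@H:9](C)[C@@H:7]1c1ccco1`, the forecaster thought of a chain of carbon, sulfur and oxygen adding across a carbon-carbon double bond. As drawn, from left to right, this step is a 1,3-dipolar cycloaddition of a sulfine (a thiocarbonyl oxide) to an alkene. Partner A is `CC(C)/[CH:2]=[S+:8]/[O-:4]`, which bears C2, O4 and S8, and partner B is `C/[CH:9]=[CH:7]\c1ccco1`, which bears C7 and C9.

Read off the drawing, partner A carries a positive formal charge on S8 and a negative one on O4, with an isopropyl group on C2. Partner B has a furan ring on C7 and a methyl group on C9. Two bonds form, C2-C7 and O4-C9, and they close a ring of five atoms: C2, S8, O4, C9 and C7. In the product, O4 stands between S8 and C9, S8 is bonded to C2, and C7 still bears the furan ring.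

The forecaster reasoned that a sulfine should be a weak dipole. It judged that an alkene with two substituents would be an unactivated partner. It reasoned that the electronic barrier should reflect both features, and that the entropy cost of bringing two molecules into a rigid cycle should come on top. For the new bonds, the forecaster reasoned that the furan ring on C7 should make the pairing of C2 with C7 less than ideal electronically. It expected both bonds to be partly formed at the transition state, and it expected C2-C7, the softer contact, to be somewhat more stretched than O4-C9. It concluded that the old pi bonds should be only partly lengthened, and that the transition state should be central.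

Turning to the calculation, what follows is free energy (harmonic, 1 atm) at ωB97M-V/def2-TZVP on geometries from B3LYP-D3(BJ)/def2-SVP in the gas phase wherever nothing else is named, with each barrier counted from the separated molecules. The path has a single stage. The step as a whole carries a reaction energy of -16.8 kcal/mol in free energy (harmonic, 1 atm) between the separate, relaxed molecules of the two sides at ωB97M-V/def2-TZVP//B3LYP-D3(BJ)/def2-SVP in the gas phase.

Of the frontier orbitals, the calculation places the HOMO of partner B at -5.7 eV at B3LYP-D3(BJ)/def2-SVP and the LUMO of partner A at -1.9 eV at B3LYP-D3(BJ)/def2-SVP. The gap from the HOMO of partner A to the LUMO of partner B at B3LYP-D3(BJ)/def2-SVP, 5.9 eV, is larger than the gap from the HOMO of partner B to the LUMO of partner A at B3LYP-D3(BJ)/def2-SVP, 3.7 eV. Reshaping the partners has its price: the electronic distortion energy of partner A at B3LYP-D3(BJ)/def2-SVP in the gas phase, 14.2 kcal/mol, is larger than that of partner B, 9.5 kcal/mol. Against this price stands an electronic interaction energy of -15.8 kcal/mol between the two distorted partners at the transition state at B3LYP-D3(BJ)/def2-SVP in the gas phase. Passing the saddle point then takes a barrier of 7.8 kcal/mol in electronic energy above the separated molecules at B3LYP-D3(BJ)/def2-SVP in the gas phase. Going from the gas phase to the SMD (solvation model based on density) continuum model of toluene at B3LYP-D3(BJ)/def2-SVP, in electronic energy, raises the barrier, counted from the separated molecules, by 2.2 kcal/mol. Going from the gas phase to the SMD (solvation model based on density) continuum model of acetonitrile at B3LYP-D3(BJ)/def2-SVP, in electronic energy, raises the barrier, counted from the separated molecules, by 3.0 kcal/mol.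

For the free energy, keeping the structures of the saddle point and of the minima on both sides as B3LYP-D3(BJ)/def2-SVP gave them, the barrier in free energy (harmonic, 1 atm) above the separated molecules in the gas phase is 22.4 kcal/mol at B3LYP-D3(BJ)/def2-SVP, 34.1 kcal/mol at B3LYP/6-31G(d), 22.8 kcal/mol at B3LYP-D3(BJ)/6-31G(d), 26.8 kcal/mol at M06-2X/6-311+G(d,p) and 33.1 kcal/mol at ωB97M-V/def2-TZVP. The blind forecast of 31.0 kcal/mol for the barrier in free energy (harmonic, 1 atm) above the separated molecules at ωB97M-V/def2-TZVP//B3LYP-D3(BJ)/def2-SVP in the gas phase lies 2.1 kcal/mol under the calculated value.

The geometry of the saddle point is the next question. On the carbon side the optimised structure has C2-C7 measuring 2.29 Å at the transition state. The forecast of 2.25 Å for C2-C7 is 0.04 Å shorter than the calculated value and counts as a hit. The finished ring carries C2-C7 measuring 1.56 Å at the product end of the path. On the oxygen side the same saddle point has O4-C9 measuring 2.06 Å at the transition state. The forecast of 2.10 Å for O4-C9 is 0.04 Å longer than the calculated value and counts as a hit. In the finished ring the calculation has O4-C9 measuring 1.42 Å at the product end of the path.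

For how far the bonds have come, the bond orders are of Wiberg's kind, in the IAO basis and the charges are IAO charges, at B3LYP-D3(BJ)/def2-SVP. The saddle point shows a bond order of 0.34 for C2-C7 at the transition state and a bond order of 0.37 for O4-C9. Beside these stand a bond order of 1.32 for C2-S8, a bond order of 1.41 for C7-C9 and a bond order of 1.11 for S8-O4. Between the partners, partner A has taken up 0.07 e of charge at the transition state, and partner B has given up 0.07 e of charge at the transition state. At the oxygen terminus the calculation has -0.80 e on O4 at the reactant end of the path, then -0.70 e on O4 at the transition state. At the methyl-bearing carbon it has -0.10 e on C9 at the reactant end of the path, then -0.01 e on C9 at the transition state. C2-C7 has made 35% of its change in bond order, and O4-C9 has made 38% of its change in bond order. On average the two forming bonds stand at 37% of their change in bond order. At the transition state, O4-C9 and C2-C7 are about equally far along. The blind forecast that the transition state would be central does not hold: the transition state is early.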